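What happens to this ester, atom by atom? Begin with the groups on the reacting atoms, as drawn here: `C[C:4](=[O:3])[O:2][C@H:7](C#N)[CH3:9]>>C[C:4]([OH:3])=[O:2].N#C[CH:7]=[CH2:9]`.

The step drawn here, read from left to right, is an ester pyrolysis (syn elimination of an acid from a carboxylic or carbonic ester).

The left side is one molecule, an acetate ester. Its carbonyl carbon C4 carries a methyl group, the carbonyl oxygen O3 and the ester oxygen O2. O2 links C4 to C7, and C7 bears a cyano group, one hydrogen and the methyl carbon C9. H9 is one of the three hydrogens on C9.

The right side is two molecules: acetic acid, with the former H9 on O3, and acrylonitrile, with the cyano group on C7. The C7-O2 bond breaks. H9 passes from C9 to O3: H9-C9 breaks, and H9-O3 is a new bond. C9-C7 rises to a double bond, O2-C4 rises to a double bond, and C4-O3 drops to a single bond. At the transition state the reacting atoms form a ring of six atoms.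

The geometries come from B3LYP-D3(BJ)/def2-SVP and stay the same at both levels; by reaction energy is meant the difference between the separate, relaxed molecules of the two sides; all energies are electronic energies in the gas phase. The reaction energy of this step is 13.1 kcal/mol at B3LYP/def2-SVP, 16.8 kcal/mol at B3LYP-D3(BJ)/def2-SVP; the shift is +3.7 kcal/mol. Over 220 counted steps of this class, the shift has its median at +4.8 kcal/mol; +3.9 kcal/mol to +6.5 kcal/mol holds eight of ten; among those counted, this step lies under that span. Given a further step of the class, add 4.8 kcal/mol to the value at B3LYP/def2-SVP, and the result estimates its reaction energy at B3LYP-D3(BJ)/def2-SVP; the margin is 1.7 kcal/mol, that span's farthest reach from its median; that margin is on the change of level alone. For this step the rule yields 13.1 kcal/mol plus 4.8 kcal/mol, that is 17.9 kcal/mol, against 16.8 kcal/mol at B3LYP-D3(BJ)/def2-SVP, a gap of 1.1 kcal/mol, inside the margin; since the margin is the span's longer side, a step beyond the end nearer the median can still lie inside it.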